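In `O=[C:1]=[CH:2]/[CH:7]=[CH:4]\[CH:3]=[CH:5]/C1CCC1>>O=[C:1]1[CH:2]=[CH:7][CH:4]=[CH:3][C@H:5]1C1CCC1`, C1-C5 is the one bond that has to be made, and the double bonds C1-C2, C7-C4 and C3-C5 are the ones to be given up: each drops to a single bond. The step drawn here, read from left to right, is a six-electron ring closure of a dienylketene to a cyclohexa-2,4-dienone. The reactant, `O=[C:1]=[CH:2]/[CH:7]=[CH:4]\[CH:3]=[CH:5]/C1CCC1`, is an open chain of six carbons in the sequence C1, C2, C7, C4, C3, C5, with an oxygen doubly bonded to C1. C1 is the central carbon of the ketene unit, with double bonds to this oxygen and to C2, and it carries no hydrogen. C2, C7, C4 and C3 each carry one hydrogen. At the other end of the chain, C5 carries one hydrogen and a cyclobutyl group, bound through one carbon of its four-membered ring. The product, `O=[C:1]1[CH:2]=[CH:7][CH:4]=[CH:3][C@H:5]1C1CCC1`, is a six-membered ring of these same carbons, closed by the new bond C1-C5, with C1 as its ketone carbon. C2-C7 rises to a double bond, and C4-C3 rises to a double bond. C5 has four single bonds, to C1, C3, hydrogen and the cyclobutyl group, and it is drawn as a stereocentre with one defined configuration. The geometries come from B3LYP-D3(BJ)/def2-SVP and stay the same at both levels; the comparison is of electronic energies in the gas phase; a reaction energy is the difference between the minima at the two ends of the path. The reaction energy of this step is -27.2 kcal/mol at B3LYP-D3(BJ)/def2-SVP, -24.4 kcal/mol at B3LYP-D3(BJ)/def2-TZVP, a shift of +2.8 kcal/mol. For this class (67 counted steps), the median shift is +2.7 kcal/mol, with eight of ten between +2.2 kcal/mol and +3.1 kcal/mol; this step is among those counted and lies inside that span. For a further step in this class, add 2.7 kcal/mol to its reaction energy at B3LYP-D3(BJ)/def2-SVP to estimate the one at B3LYP-D3(BJ)/def2-TZVP; the margin is 0.5 kcal/mol, as far as that span reaches from the median; the margin tells how well the one level can stand in for the other in this class, not how accurate either is. Applied to this step, the rule turns -27.2 kcal/mol into -24.5 kcal/mol (plus 2.7 kcal/mol); at B3LYP-D3(BJ)/def2-TZVP the calculation gives -24.4 kcal/mol; the difference, 0.1 kcal/mol, is inside the margin.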